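`[N-:3]=[N+:2]=[O:7].C1CC1[CH:9]=[CH2:5]>>C1CC1[C@@H:9]1[O:7][N:2]=[N:3][CH2:5]1`

`[N-:3]=[N+:2]=[O:7].CC(C)O[CH:9]=[CH2:5]>>CC(C)O[C@@H:9]1[O:7][N:2]=[N:3][CH2:5]1`

Read from left to right, both reactions drawn here are of one class: each is a 1,3-dipolar cycloaddition of nitrous oxide to an alkene.

Same in both members: nitrous oxide, `[N-:3]=[N+:2]=[O:7]`, is a chain of three atoms, with N3 at one end, N2 in the middle and O7 at the other, a formal minus on N3 and a formal plus on N2. Its partner is an alkene with a methylene end, C5, and a substituted carbon, C9. Two bonds form, O7-C9 and N3-C5, and as drawn nothing breaks. O7-N2 drops to a single bond, and so does C9-C5. The one changed group sits on C9, an atom that takes a new bond. The cyclopropyl member has a three-membered carbon ring joined there through one ring carbon; the isopropoxy member has an isopropyl group joined there through an ether oxygen. Each product is a neutral five-membered ring running C9, O7, N2, N3, C5, with a double bond between the two nitrogens and the group on C9.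

The zero of both barriers is the separated molecules; at 1.0 kcal/mol or less a gap counts as too close to call; the numbers compared are electronic energies at B3LYP-D3(BJ)/def2-SVP; one set of geometries, from the gas phase, serves both media.

In the gas phase one finds a barrier of 22.4 kcal/mol for the cyclopropyl member and of 20.2 kcal/mol for the isopropoxy member: the isopropoxy member has the lower barrier, by 2.2 kcal/mol.

For the cyclopropyl member the barrier in a conductor-like polarizable continuum model of toluene is 22.3 kcal/mol, for the isopropoxy member it is 19.9 kcal/mol: the isopropoxy member has the lower barrier, by 2.4 kcal/mol.

The cyclopropyl member's barrier moves by -0.1 kcal/mol from the gas phase to the conductor-like model of toluene, the isopropoxy member's by -0.3 kcal/mol; with its sign, as the isopropoxy member's barrier less the cyclopropyl member's, the gap reads -2.2 kcal/mol and then -2.4 kcal/mol: a move of 0.2 kcal/mol.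

For the 214 pairs counted in this class, which 201 reactions make up, barriers move by 0.2 kcal/mol in the median, gaps by 0.2 kcal/mol, each taken without its sign; in eight of ten pairs the gap moves by 0.5 kcal/mol at most; of the 120 pairs whose gap is called in the gas phase, the order in the conductor-like model of toluene is the same in 114, the reverse in none and too close to call in 6; this pair is among those counted.

If a further pair of this class is in question, the gap in the gas phase stands for the gap in the conductor-like model of toluene, give or take 0.5 kcal/mol in eight cases of ten; a barrier by itself moves by 0.2 kcal/mol in the median, no further than a gap (0.2 kcal/mol); these numbers are on the change of medium alone, not on how true the continuum model is.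

Worked on this pair: a move of 0.2 kcal/mol, within the allowance of 0.5 kcal/mol; the order of the two holds, with the isopropoxy member the lower in the gas phase as in the conductor-like model of toluene.

How often such an estimate holds was counted on some computed cases of the class; for further cases it may hold less often.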